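`[H]/N=[C:9](\[NH2:1])[CH:4](C)C[C:5](O)=[O:6]`

Let us draw the ring of atoms in which the bonds change: at the saddle point the reacting atoms form a ring of six, H1, N1, C9, C4, C5 and O6. The molecule on the board is `[H]/N=[C:9](\[NH2:1])[CH:4](C)C[C:5](O)=[O:6]`. C9 carries the amino nitrogen N1 with its hydrogen H1, and it is attached to C4, the carbon with the methyl group. One methylene further along sits C5, the acid carbon, with its carbonyl oxygen O6.

Now we walk round the ring. N1-H1 breaks and O6-H1 forms, so the hydrogen passes from nitrogen to oxygen. C4-C9 breaks, and that frees `N=[C:9]=[NH:1]`. C4-C5 forms, and with the methylene between them a three-membered carbon ring closes, giving `C[CH:4]1C[C:5]1(O)[OH:6]`. Along the way C5-O6 drops to a single bond and C9-N1 rises to a double bond.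

So two bonds break, two form, and all of it happens in the same step. How high is the barrier for that? And how does the number depend on the level we quote it at? Before any energy goes on the board we fix our convention: unless something else is named, an energy here is an electronic energy at B3LYP-D3(BJ)/def2-SVP in the gas phase, and a barrier is counted from the minimum at the reactant end of the path.

The geometries come from one optimisation, and the remaining levels are single points on them. For the climb we write down that with the saddle point and the minima on both sides kept as optimised at B3LYP-D3(BJ)/def2-SVP, the barrier in electronic energy above the minimum at the reactant end of the path in the gas phase comes to 92.7 kcal/mol at B3LYP-D3(BJ)/def2-SVP, 92.3 kcal/mol at B3LYP/def2-SVP and 94.3 kcal/mol at M06-2X/def2-TZVP.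

We take the dispersion term next, keeping to the pair of levels that share a basis set: at B3LYP-D3(BJ)/def2-SVP, in electronic energy, the D3(BJ) dispersion term moves the barrier, counted from the minimum at the reactant end of the path, by 0.4 kcal/mol, which counts as about the same.

What about the far end of the path? The products' side shows a reaction energy in electronic energy between the minima at the two ends of the path at B3LYP-D3(BJ)/def2-SVP in the gas phase that comes to 56.2 kcal/mol. Leaving the dispersion term out, we get a reaction energy in electronic energy between the minima at the two ends of the path at B3LYP/def2-SVP//B3LYP-D3(BJ)/def2-SVP in the gas phase that comes to 54.1 kcal/mol. The third level yields a reaction energy in electronic energy between the minima at the two ends of the path at M06-2X/def2-TZVP//B3LYP-D3(BJ)/def2-SVP in the gas phase that comes to 51.1 kcal/mol.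

That leaves the barrier at this third level, and set against B3LYP-D3(BJ)/def2-SVP, M06-2X/def2-TZVP//B3LYP-D3(BJ)/def2-SVP raises the barrier, counted from the minimum at the reactant end of the path, by 1.6 kcal/mol, both in electronic energy in the gas phase.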